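Bonds to make and break in `N#Cc1cccc([C:2]2=[CH:8][CH2:1][N:5]=[N:4][CH2:7]2)c1>>N#Cc1cccc([C:2]([CH:8]=[CH2:1])=[CH2:7])c1.[N:5]#[N:4]`: C1-N5 and C7-N4 break, and no bond forms between atoms that were apart. Notes to self, reading the structures slowly.

The ring as drawn has six atoms, in the order C2, C8, C1, N5, N4, C7 and back to C2. It holds two double bonds, C2-C8 and N4-N5, set opposite each other. C1 and C7 are the two methylene carbons: C1 is bonded to C8 and N5, and C7 is bonded to C2 and N4. C8 carries one hydrogen. C2 carries the aryl ring, and the cyano group stands meta to C2 on that aryl ring.

What is left once C1-N5 and C7-N4 are gone? N4 and N5 leave as a nitrogen molecule, `[N:5]#[N:4]`, and N4-N5 rises to a triple bond. The four carbons C1, C8, C2 and C7 remain as an open chain, and the ring is gone. C1-C8 rises to a double bond. C2-C7 rises to a double bond. C8-C2 drops to a single bond. So the carbon product is the diene `[CH2:1]=[CH:8][C:2](=[CH2:7])c1cccc(C#N)c1`, with C1 and C7 as its two methylene ends and the aryl ring on the inner carbon C2.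

Bookkeeping: one molecule gives two. No bond to hydrogen changes, and nothing changes in the aryl ring or the cyano group.

Energies are electronic, at B3LYP-D3(BJ)/def2-SVP; the barrier is counted from the minimum at the reactant end of the path; each number in a solvent rests on single points at the gas-phase geometries and is set against the gas phase; 0.5 kcal/mol or less counts as about the same. For taking the nitrogen molecule out of this ring, the calculation gives a barrier of 9.8 kcal/mol in the gas phase. In the conductor-like model acetonitrile raises the barrier by 2.1 kcal/mol and toluene raises it by 1.1 kcal/mol. In SMD acetonitrile raises the barrier by 2.9 kcal/mol and toluene raises it by 1.7 kcal/mol. The two continuum models part most for acetonitrile: SMD gives a barrier 0.8 kcal/mol higher than the conductor-like model. Charges are IAO charges. The labelled atoms are the four carbons C1, C2, C7 and C8 and the two nitrogens N4 and N5 of the drawn ring: C1-N5 and C7-N4 break, C1-C8 and C2-C7 rise to double bonds, N4-N5 rises to a triple bond, and C8-C2 drops to a single bond. At the transition state the labelled atoms bear about as much charge, signs aside, as at the reactant end of the path. Of every 100 steps computed alike whose labelled atoms bear about as much charge, signs aside, at the transition state, acetonitrile in the conductor-like model lowers the barrier in 54, leaves it about the same in 33 and raises it in 13: this step is one of the 13 with the higher barrier; in SMD acetonitrile raises this step's barrier.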